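`CCS[C@H]1C[C@@H:3]2[CH:8]=[N:6][C@@:5]1(C)[N:1]=[N:9]2>>CCS[C@H]1C[CH:3]=[CH:8][N:6]=[C:5]1C.[N:9]#[N:1]`

`C[C@H]1C[C@@H:3]2[CH:8]=[N:6][C@@:5]1(C)[N:1]=[N:9]2>>C[C@H]1C[CH:3]=[CH:8][N:6]=[C:5]1C.[N:9]#[N:1]`

The two reactions shown share their class: either one, taken from left to right as drawn, is a retro-Diels-Alder loss of dinitrogen from the bridged adduct of an azine and an alkene or allene.

Both left-hand sides hold one bridged bicycle with C3 and C5 as its bridgeheads. Three bridges of two atoms join these bridgeheads: N9 and N1, doubly bonded to each other; C8 and N6, also doubly bonded to each other; and a saturated pair of carbons, a methylene carbon on C3 and a substituted carbon on C5. Each right-hand side holds two molecules: dinitrogen and a six-membered ring of five carbons and one nitrogen. N1 and N9 make up the dinitrogen, and C3, C8, N6 and C5 belong to the ring. C5-N1 and N9-C3 break. N1-N9 rises to a triple bond, C3-C8 and C5-N6 each rise to a double bond, and C8-N6 drops to a single bond. The one changed group stands on the substituted carbon of the saturated pair: the ethylthio member has an ethylthio group there, attached through sulfur, and the methyl member has a methyl group. On the left-hand side and on the right-hand side alike, that carbon is next to C5, and the methylene carbon lies between it and C3.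

Either member's reaction energy is a difference between the separate, relaxed molecules of the two sides: right-hand side less left-hand side; the four numbers rest on the structures optimised at B3LYP-D3(BJ)/def2-SVP; the reaction energies compared are electronic ones, for the gas phase; lower means further towards the negative; at 1.0 kcal/mol or less apart, two reaction energies are too close to call.

Taken at B3LYP-D3(BJ)/def2-SVP, the reaction energy is -33.9 kcal/mol in the ethylthio member's case and -31.6 kcal/mol in the methyl member's: a difference of 2.3 kcal/mol, and the ethylthio member lies lower.

At B3LYP-D3(BJ)/def2-TZVP, -39.4 kcal/mol is computed as the reaction energy of the ethylthio member, -37.5 kcal/mol as that of the methyl member, so that the ethylthio member lies 1.9 kcal/mol lower.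

The difference, the methyl member's reaction energy less the ethylthio member's, is itself a reaction energy: that of a formal exchange, the methyl member's reaction run forwards and the ethylthio member's run backwards.

On going from B3LYP-D3(BJ)/def2-SVP to B3LYP-D3(BJ)/def2-TZVP the reaction energy of the ethylthio member shifts by -5.5 kcal/mol, the one of the methyl member by -5.9 kcal/mol; the difference reads +2.3 kcal/mol at B3LYP-D3(BJ)/def2-SVP and +1.9 kcal/mol at B3LYP-D3(BJ)/def2-TZVP and so changes by 0.4 kcal/mol.

For this class the count runs over 416 pairs, which draw on 385 reactions: signs aside, the median is 5.7 kcal/mol for a reaction energy's shift and 0.2 kcal/mol for a difference's change, and 0.5 kcal/mol bounds the change in eight pairs out of ten; a lower member can be named at B3LYP-D3(BJ)/def2-SVP in 191 pairs: at B3LYP-D3(BJ)/def2-TZVP the same member is lower in 182, the other in none, and the call is too close in 9; this pair is one of the pairs counted for the class.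

If a further pair from the class is to be judged, take the difference as it stands at B3LYP-D3(BJ)/def2-SVP and use that value at B3LYP-D3(BJ)/def2-TZVP: eight pairs out of ten stay within 0.5 kcal/mol; the lower member stays the lower in 182 of 191 pairs that can be ranked; for a single reaction energy the median shift is 5.7 kcal/mol: at least twice a difference's 0.2 kcal/mol; whether either level is right in itself, these counts do not say.

This pair: a change of 0.4 kcal/mol in the difference, within the 0.5 kcal/mol that covers eight pairs in ten; the ranking is the same both times: the ethylthio member lies lower at B3LYP-D3(BJ)/def2-SVP and at B3LYP-D3(BJ)/def2-TZVP.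

How often such an estimate holds was counted on some computed cases of the class; for further cases it may hold less often.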